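We start with what the forecaster had in front of it: the structures, the bonds that change, the level, the medium and the question asked. Every number of the calculation stayed hidden from it. Let us put the same drawing on the board: `C[n:6]1[n:9][c:3](-c2c(F)c(F)c(F)c(F)c2F)[o:8][c:5]1=O>>C[N-:6][N+:9]#[C:3]c1c(F)c(F)c(F)c(F)c1F.O=[C:5]=[O:8]`. The step drawn here, read from left to right, is a loss of carbon dioxide from a 1,3,4-oxadiazol-2(3H)-one to a nitrile imine.

Take a moment over the left-hand side with us. The five-membered ring runs N6, N9, C3, O8, C5 and back to N6. N6 carries the methyl group, C3 carries the pentafluorophenyl ring, and C5 is the carbonyl carbon. On the right-hand side, C5 and O8 leave as carbon dioxide, and the chain C3, N9, N6 remains, with the aryl ring at one end and the methyl group at the other. C3-O8 breaks and N6-C5 breaks. Those are the two bonds we follow.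

Now the reasoning, from the structures alone. The forecaster argued that C5 was primed to end up in carbon dioxide. It expected amide-like delocalization to hold N6-C5 together for longer, and it judged that this bond would stretch only moderately. The forecaster pictured C3-O8 as an ester-type bond to a carbon bound for a triple bond to N9. It expected C3-O8 to stretch the more of the two as C3-N9 took on triple-bond character. The forecaster concluded that C3-O8 would be the more advanced bond at the transition state. The forecaster judged the nitrile imine to be a high-energy dipole, and it expected the products to lie above the reactant. It inferred a late, product-like transition state from that climb, and it expected the electron-poor aryl group to trim the barrier only slightly.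

Now we turn to the calculation, and to C3-O8. The optimised structures have C3-O8 measuring 1.36 Å at the reactant end of the path and C3-O8 measuring 2.42 Å at the transition state. The forecast of 2.05 Å for C3-O8 was 0.37 Å too short.

The other breaking bond is N6-C5. Here the calculation has N6-C5 measuring 1.38 Å at the reactant end of the path and N6-C5 measuring 1.70 Å at the transition state. The forecast of 1.75 Å for N6-C5 was 0.05 Å too long, which counts as a hit.

Distances are one way of asking how far the step has come, and bond orders are another. By bond order is meant the Wiberg bond order in the IAO basis, by charge the IAO charge, at B3LYP-D3(BJ)/def2-SVP. The saddle point carries a bond order of 0.12 for C3-O8 at the transition state and a bond order of 0.57 for N6-C5. Next to these we write a bond order of 2.09 for C3-N9, a bond order of 1.60 for C5-O8 and a bond order of 1.36 for N9-N6. C3-O8 has made 89% of its change in bond order, and N6-C5 has made 50% of its change in bond order. The two breaking bonds have made 69% of their change in bond order on average. Where does that place the saddle point on the path? The blind forecast that the transition state would be late holds: this is a late transition state. Along the path N6-C5 lags behind C3-O8, and the path runs in one stage.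

Let us also put the charges on the board, each atom at both points. For the ring oxygen the calculation has -0.30 e on O8 at the reactant end of the path and -0.50 e on O8 at the transition state. For the carbon that bears the aryl ring we have 0.29 e on C3 at the reactant end of the path and 0.14 e on C3 at the transition state. The carbonyl carbon has 0.53 e on C5 at the reactant end of the path and 0.57 e on C5 at the transition state. The methylated nitrogen has -0.06 e on N6 at the reactant end of the path and -0.11 e on N6 at the transition state.

That leaves the height of the climb, and for that we need a convention. Energies are given in electronic energy at ωB97M-V/def2-TZVP//B3LYP-D3(BJ)/def2-SVP in the gas phase, unless something else is named, and a barrier is counted from the minimum at the reactant end of the path. For the step as a whole the calculation has a reaction energy of 43.4 kcal/mol in electronic energy between the minima at the two ends of the path at ωB97M-V/def2-TZVP//B3LYP-D3(BJ)/def2-SVP in the gas phase. Now the saddle point itself. The barrier in electronic energy above the minimum at the reactant end of the path in the gas phase, always with the saddle point and the minima on both sides as optimised at B3LYP-D3(BJ)/def2-SVP, comes to 52.8 kcal/mol at B3LYP-D3(BJ)/def2-SVP, 63.1 kcal/mol at M06-2X/6-31G(d), 59.6 kcal/mol at M06-2X/def2-TZVP, 56.7 kcal/mol at ωB97X-D/6-311+G(d,p) and 59.5 kcal/mol at ωB97M-V/def2-TZVP. The blind forecast of 38.0 kcal/mol for the barrier in electronic energy above the minimum at the reactant end of the path at ωB97M-V/def2-TZVP//B3LYP-D3(BJ)/def2-SVP in the gas phase was 21.5 kcal/mol too low.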